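How far does the barrier of a step like this one move between two kinds of calculation, and what should I allow for on the next step of its kind?

Let us start with the drawing and the groups that sit on or next to the reacting atoms: `[H]/[N:7]=[C:2](\C(N)=O)[CH:6](N)[OH:4]>>NC(=O)[C:2]1([OH:4])[NH:7][CH:6]1N`. In this step, as in every member of its class, a carbon-nitrogen bond forms, a carbon-oxygen bond forms, a carbon-oxygen bond breaks and a carbon-nitrogen double bond becomes a single bond; the members are steps that start from one molecule, all from a public data set and recomputed here. Membership goes by the changing bonds and by which of them share an atom, not by what else the molecule bears; the largest member has 9 non-hydrogen atoms.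

Now take the reactant slowly. It is an open chain of three carbons, with an amide group at one end. C2, the middle carbon, carries that amide group, a double bond to N7 and a single bond to C6. N7 bears one hydrogen, which the drawing shows explicitly. C6 is the neighbouring carbon, and it bears one hydrogen, an amino group and the hydroxyl oxygen O4, so an amino group and a hydroxyl group share one carbon next to the carbon-nitrogen double bond.

The oxygen changes carbons: C6-O4 breaks and C2-O4 forms. The nitrogen gains a second carbon: C6-N7 forms and C2-N7 drops to a single bond. At the saddle point the reacting atoms C2, N7, C6 and O4 form a ring of four atoms.

New in the product is a three-membered ring of C2, N7 and C6, in which C2 bears the hydroxyl group beside the amide group.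

On geometries from B3LYP-D3(BJ)/def2-SVP throughout: electronic energies in the gas phase, with barriers from the minimum at the reactant end of the path. From B3LYP-D3(BJ)/def2-SVP to ωB97M-V/def2-TZVP this step's barrier goes from 48.0 kcal/mol to 48.9 kcal/mol: by +0.9 kcal/mol. Among the 74 steps of its class computed alike the median move is +0.9 kcal/mol; between -3.3 kcal/mol and +3.1 kcal/mol lie eight of ten: this step lies inside that span. A median move of +0.9 kcal/mol is less than the scatter around it: the allowance counts for more than the median; for a next step computed alike expect the barrier at ωB97M-V/def2-TZVP within 4.2 kcal/mol of its barrier at B3LYP-D3(BJ)/def2-SVP plus the class's median: it held in eight of ten or more of these steps. If nothing is added, this step's barrier at B3LYP-D3(BJ)/def2-SVP is 0.9 kcal/mol off the one at ωB97M-V/def2-TZVP; the class's median added gives a sum of 48.9 kcal/mol, 0.0 kcal/mol away: within the allowance. This step is itself among the 74 steps counted.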